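Student: Which bonds change in `N#C[C:3]1(C#N)[CH2:7][N:5]1c1ccc(-c2cccnc2)cc1>>N#C[C-:3](C#N)[N+:5](c1ccc(-c2cccnc2)cc1)=[CH2:7]`, and what barrier does the calculation give for this step?

Tutor: C3-C7 is the bond that has to break, and N5-C7 rises to a double bond. The step drawn here, read from left to right, is a ring opening of an aziridine to an azomethine ylide.

Look at the reactant on the left of the arrow. Its ring has three atoms, C3, N5 and C7, joined by three single bonds, and the molecule carries no formal charge. C3 bears two cyano groups, and this ring carbon has no hydrogen: its four bonds go to N5, C7 and the two cyano carbons. C7 is a methylene carbon with two hydrogens. N5 is the ring nitrogen, and its third bond goes to a benzene ring. That benzene ring is substituted at two opposite positions: one holds N5, the other holds a pyridine ring. The pyridine ring is attached through a carbon with one ring carbon between it and the pyridine nitrogen. This two-ring substituent stays as drawn across the step, and so do both cyano groups. The pyridine nitrogen is a separate atom from N5 and takes no part in the bonds that change.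

Now look at the right of the arrow. C3-C7 is lost, which opens the three-membered ring, and the chain now runs C3, N5, C7. N5 bears a formal positive charge and a double bond to C7, a methylene end with its two hydrogens. C3 bears a formal negative charge, its two cyano groups and its single bond to N5.

On geometries from B3LYP-D3(BJ)/def2-SVP throughout: electronic energies in the gas phase, with barriers from the reactant at its lowest located minimum. +8.1 kcal/mol: by so much this step's barrier moves from B3LYP-D3(BJ)/def2-SVP, 24.5 kcal/mol, to ωB97M-V/def2-TZVP, 32.6 kcal/mol. Eight of ten of the 57 steps of its class computed alike show a move between +7.3 kcal/mol and +8.3 kcal/mol, with a median of +8.1 kcal/mol: this step lies inside that span. What to allow for on a next step of this class computed alike: 0.8 kcal/mol around the barrier at B3LYP-D3(BJ)/def2-SVP with the class's median added, as in eight of ten or more of these steps. On this step itself 24.5 kcal/mol with the median added gives 32.6 kcal/mol, 0.0 kcal/mol from the 32.6 kcal/mol at ωB97M-V/def2-TZVP: within that allowance.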